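A: The forecaster could see the structures, the bonds that change, the level and the medium; it could see no number from the calculation.

B: Show me the step as drawn.

A: `C(NC(c1ccc2[c:5](c1)[C:8](=[CH2:4])CN(Cc1ccc(C(=O)Nc3c(cccc3)N)cc1)C2=O)=O)CN.C[CH:1]C>>c1[c:5]2c(ccc1C(=O)NCCN)C(=O)N(Cc1ccc(C(=O)Nc3ccccc3N)cc1)C[C:8]2[CH2:4][CH:1](C)C`

A: The step is an attack of a carbon radical on the unsubstituted end of a vinyl arene.

B: Read the atoms for me.

A: In the substrate, C4 is a methylene carbon double-bonded to C8. C8 is a ring atom joined to the aromatic carbon C5. C1 is the radical carbon of the isopropyl radical. In the product, C4-C1 is a new bond and C4-C8 has dropped to a single bond.

B: What did the forecaster make of that?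

A: The forecaster reasoned that attack at C4 would place the unpaired electron on C8, where it would be tertiary and benzylic. It expected delocalisation through C5 into the fused ring. It also expected a clearly exothermic step and an early transition state.

B: And the polar side?

A: It thought the isopropyl radical electron-rich and nucleophilic. The forecaster argued that the lactam carbonyl and the secondary amide would lower the acceptor orbital of the alkene. That should give a polar stabilisation. The forecaster pictured the ring tether holding the alkene nearly coplanar with the arene. Little twisting should then be needed at C8.

B: Did it charge anything for the two methyl groups on C1?

A: It thought they would add some cost. It expected contacts between the partners to be largely kept at the saddle point. Tightening the soft modes between them should add a free-energy cost to the electronic climb.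

B: And the forming bond?

A: The forecaster reasoned that an early transition state would leave C4-C1 long.

B: Now the calculation. How high is the step?

A: For the energies, gas-phase free energy (low modes treated after Grimme, 1 atm and 298 K) is meant, measured from the partners' complex. A neural network potential named OrbMol v2 gave both energies and geometries. The step has a barrier of 8.7 kcal/mol, and the blind forecast of 8.0 kcal/mol for the barrier proved 0.7 kcal/mol too low. The start is one located arrangement of the partners, in one conformer, which need not be the lowest.

B: What is the overall balance?

A: The computation returns a -25.9 kcal/mol reaction energy, between the path's two minima.

B: What about the bonds around C8?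

A: The old double bond shows a C4-C8 length of 1.33 Å at the start of the path, C4-C8 at 1.35 Å in the transition state and C4-C8 at 1.49 Å at the end of the path. The link into the arene shows a C8-C5 separation of 1.48 Å at the path's start, C8-C5 at 1.46 Å in the transition state and C8-C5 at 1.41 Å at the path's end.

B: That leaves the new bond.

A: The computed structure shows C4-C1 of length 1.55 Å at the path's end. Its counterpart is C4-C1 at 2.37 Å in the transition state, and the guess of 2.32 Å for C4-C1 came out 0.05 Å too short. The potential aims to copy ωB97M-V in def2-TZVPD.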